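`Fc1ccc([C:10]2=[C:2](Cl)[C:1](=[O:5])[C:9](=[O:6])[O:4]2)cc1>>[O+:6]#[C-:9].Fc1ccc([C:10](=[O:4])[C:2](Cl)=[C:1]=[O:5])cc1`

`Fc1cc(F)cc([C:10]2=[C:2](Cl)[C:1](=[O:5])[C:9](=[O:6])[O:4]2)c1>>[O+:6]#[C-:9].Fc1cc(F)cc([C:10](=[O:4])[C:2](Cl)=[C:1]=[O:5])c1`

As drawn, from left to right, either reaction is a loss of carbon monoxide from a furan-2,3-dione to an alpha-oxoketene.

Same in both the 4-fluorophenyl member and the 3,5-difluorophenyl member: a furan-2,3-dione ring of five atoms, one of them oxygen, carrying a chlorine and an aryl group. Going round the ring: O4 is joined to C9 and C10, C9 bears the carbonyl oxygen O6, its neighbour C1 bears the carbonyl oxygen O5, and C2 carries the chlorine and is double-bonded to C10. As drawn, two bonds break, O4-C9 and C9-C1, and none forms, the same in both members. C9 leaves the ring with O6, and C9-O6 ends as a triple bond. O4-C10 rises to a double bond. C2-C10 drops to a single bond. C1-C2 rises to a double bond.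

The one thing changed is the aryl group on C10: a phenyl ring with one fluorine para to C10 in the 4-fluorophenyl member, and with two fluorines, both meta to C10, in the 3,5-difluorophenyl member. C10 stands at neither end of a breaking bond, and it is bonded to O4, which stands at one end. The fluorines lie further off, out on the phenyl ring.

Products of each member: carbon monoxide, from C9 and O6, and an alpha-oxoketene, with the aryl ketone at C10 and O4, the ketene at C2, C1 and O5, and the chlorine on C2.

A gap is called only where it is larger than 1.0 kcal/mol; either member's barrier starts from the reactant at its lowest located minimum; no structure is optimised anew in the solvent model: the geometries are the gas-phase ones; every barrier below is an electronic energy at B3LYP-D3(BJ)/def2-SVP.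

The 4-fluorophenyl member comes to a barrier of 35.4 kcal/mol in the gas phase, the 3,5-difluorophenyl member to one of 34.6 kcal/mol, a gap of 0.8 kcal/mol: too close to call.

In a conductor-like polarizable continuum model of acetonitrile one finds a barrier of 38.4 kcal/mol for the 4-fluorophenyl member and of 37.3 kcal/mol for the 3,5-difluorophenyl member: the 3,5-difluorophenyl member has the lower one, by 1.1 kcal/mol.

The 4-fluorophenyl member's barrier moves by +3.0 kcal/mol from the gas phase to the conductor-like model of acetonitrile, the 3,5-difluorophenyl member's by +2.7 kcal/mol; taken as the 3,5-difluorophenyl member's barrier less the 4-fluorophenyl member's, the gap is -0.8 kcal/mol in the gas phase and -1.1 kcal/mol in the conductor-like model of acetonitrile, a move of 0.3 kcal/mol.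

Taking the counted pairs of the class together, 345 pairs of 238 reactions, the sizes of the moves have these medians: 3.0 kcal/mol for a barrier, 0.4 kcal/mol for a gap; for eight of ten gaps the move is 0.9 kcal/mol or less; 196 of the pairs have a gap that is called in the gas phase: in the conductor-like model of acetonitrile the order is kept in 183 of these, turned round in none and too close to call in 13; the count holds this pair too.

Where a further pair of the class comes in, the gap in the gas phase carries over to the conductor-like model of acetonitrile as it is, within 0.9 kcal/mol in eight cases of ten; a barrier by itself moves by 3.0 kcal/mol in the median, at least twice as far as a gap (0.4 kcal/mol); the 0.9 kcal/mol comes from the spread of the gaps' moves and holds nothing of the error of the continuum model.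

Here the gap moves by 0.3 kcal/mol and so lies within the 0.9 kcal/mol that eight of ten keep; and an order that cannot be called in the gas phase is called in the conductor-like model of acetonitrile: the lower barrier is the 3,5-difluorophenyl member's.

How often such an estimate holds was counted on some computed cases of the class; for further cases it may hold less often.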